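In `CC(C)/[CH:8]=[S+:2]/[O-:6].C[C:1](C1CC1)=[CH2:9]>>CC(C)[C@@H:8]1[S:2][O:6][CH2:9][C@@:1]1(C)C1CC1`, an isopropyl group sits on C8, which also carries one hydrogen and is doubly bonded to S2, and S2 bears O6; as drawn, S2 has a formal positive charge and O6 a formal negative one. In the other molecule, C1 carries a methyl group and a cyclopropyl group, while C9 is a methylene end. The step drawn here, read from left to right, is a 1,3-dipolar cycloaddition of a sulfine (a thiocarbonyl oxide) to an alkene. Two bonds form, C8-C1 and O6-C9, and C8-S2 and C1-C9 each drop to a single bond. The product has a ring of five atoms, running from C8 through S2, O6, C9 and C1 back to C8, with S2 and O6 still joined and neither of them charged. C1 now carries four carbon neighbours, and the isopropyl group stands on the ring atom next to it.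

The saddle point and the minima on both sides were optimised at B3LYP-D3(BJ)/def2-SVP, and every other level here is a single point on those geometries. At the saddle point the reacting atoms form a ring of five atoms, and the transition state is endo. How high is that saddle point, what energy does the step release, and how far do these numbers differ from level to level?

Barriers are counted from the separated molecules; unless something else is named they are given in electronic energy, in the gas phase, at B3LYP-D3(BJ)/def2-SVP. The geometry's own level gives a barrier of 11.8 kcal/mol in electronic energy above the separated molecules at B3LYP-D3(BJ)/def2-SVP in the gas phase. For the step as a whole, the calculation finds a reaction energy of -40.1 kcal/mol in electronic energy between the separate, relaxed molecules of the two sides at B3LYP-D3(BJ)/def2-SVP in the gas phase.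

Next comes B3LYP/def2-SVP, with the same basis set and the dispersion term left off. A single point here yields a barrier of 23.6 kcal/mol in electronic energy above the separated molecules at B3LYP/def2-SVP//B3LYP-D3(BJ)/def2-SVP in the gas phase. The two sides of the step are separated by a reaction energy of -28.3 kcal/mol in electronic energy between the separate, relaxed molecules of the two sides at B3LYP/def2-SVP//B3LYP-D3(BJ)/def2-SVP in the gas phase. At B3LYP-D3(BJ)/def2-SVP, in electronic energy, the D3(BJ) dispersion term lowers the barrier, counted from the separated molecules, by 11.8 kcal/mol.

The remaining level, ωB97X-D/6-311+G(d,p), changes functional and basis set at once. Its single point on the saddle point gives a barrier of 19.6 kcal/mol in electronic energy above the separated molecules at ωB97X-D/6-311+G(d,p)//B3LYP-D3(BJ)/def2-SVP in the gas phase. Its single points on the minima give a reaction energy of -39.3 kcal/mol in electronic energy between the separate, relaxed molecules of the two sides at ωB97X-D/6-311+G(d,p)//B3LYP-D3(BJ)/def2-SVP in the gas phase. In electronic energy in the gas phase, the change from B3LYP-D3(BJ)/def2-SVP to ωB97X-D/6-311+G(d,p)//B3LYP-D3(BJ)/def2-SVP raises the barrier, counted from the separated molecules, by 7.7 kcal/mol. Outside that comparison, ωB97M-V/def2-TZVP, which benchmarks usually find more accurate, gives this step a barrier of 23.5 kcal/mol and a reaction energy of -32.1 kcal/mol on the same geometries.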